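Bonds to make and break, labels on: `C[C:2](=[O:8])[N-:1][N+:3]#[C:7]c1cccc(F)c1>>C[c:2]1[o:8][c:7](-c2cccc(F)c2)[n:3][n:1]1`. The step drawn here, read from left to right, is a ring closure of an N-acyl nitrile imine to a 1,3,4-oxadiazole.

Start with the left side. It is one open chain of five atoms, in the order O8, C2, N1, N3, C7, with O8 at one end and C7 at the other. C2 is the carbonyl carbon of an acetyl group: it carries the methyl group, is double-bonded to O8, and has its remaining bond to N1. N1 has two neighbours, C2 and N3, and bears the formal minus charge. N3 bears the formal plus charge and is triple-bonded to C7. The other neighbour of C7 is a phenyl ring with a fluorine meta to the point of attachment. That ring is drawn the same on both sides. The two formal charges cancel, so the molecule is neutral overall. The five chain atoms carry no hydrogen; all the hydrogens sit on the methyl group and the phenyl ring. Both sides hold the same atoms, so the two structures are isomers.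

Now the changes. C7-O8 forms: this is the one new bond, and it joins the two ends of the chain, so a ring closes. Nothing breaks. The other three changes are changes of order. C2-O8, double on the left, drops to a single bond. N1-C2, single on the left, rises to a double bond. C7-N3, triple on the left, drops to a double bond, reading the right side in its Kekulé form. The link between the two nitrogens stays in place.

New on the right is the five-membered ring: O8 sits between C2 and C7, and N1 and N3 are adjacent across from it. C2 bears the methyl group, C7 bears the fluorophenyl group, and both nitrogens are neutral.

Both barriers count from the reactant at its lowest located minimum, at B3LYP-D3(BJ)/def2-SVP, with geometries and harmonic frequencies of that level, as an ideal gas at 298.15 K and 1 atm; in this class one molecule passes through the saddle point. Added here are the changes in zero-point energy and thermal enthalpy and the entropy term, which is minus the temperature times the change in entropy. 6.0 kcal/mol in electronic energy, 7.4 kcal/mol in free energy: a correction of +1.4 kcal/mol. One molecule keeps its translation and nearly all its rotation: the entropy term alone comes to +2.4 kcal/mol. 97 reactions counted for the class: a median correction of +0.8 kcal/mol, four in five between +0.4 kcal/mol and +1.4 kcal/mol; here it lies at the upper end of that range. What to try on a further reaction of the class: add 0.8 kcal/mol, allow a margin of 0.6 kcal/mol; at least four cases in five stayed inside that. 6.0 kcal/mol plus 0.8 kcal/mol makes 6.8 kcal/mol; computed: 7.4 kcal/mol; the gap, 0.6 kcal/mol, lies inside the margin.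

How often such an estimate holds was counted on some computed cases of the class; for further cases it may hold less often.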